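`Br[C:5]#[N+:3][O-:7].CS[CH:2]=[CH2:9]>>CS[C@H:2]1[O:7][N:3]=[C:5](Br)[CH2:9]1`

Which of the two new bonds, C5-C9 or O7-C2, carries the motion through the transition state?

Two molecules are drawn on the left. One is a linear chain of four heavy atoms: a bromine atom on carbon C5, a triple bond from C5 to nitrogen N3, which bears a formal positive charge, and a single bond from N3 to oxygen O7, which bears a formal negative charge. The other is an alkene with a methylene end, C9, and a second alkene carbon, C2, which holds a methylthio group through sulfur. For the names used below, partner A is `[O-:7][N+:3]#[C:5]Br`, which bears N3, C5 and O7, and partner B is `[CH2:9]=[CH:2]SC`, which bears C2 and C9. On the right stands one ring of five atoms, in the order C2, O7, N3, C5, C9. Two bonds form: C5-C9 closes between the bromine-bearing carbon and the methylene end, and O7-C2 closes between the oxygen end and the sulfur-bearing carbon. Within the chain, C5-N3 is drawn triple on the left and double on the right. Within the alkene, C9-C2 drops to a single bond. The bromine atom stays on C5 and the methylthio group stays on C2, which is a stereocentre in the product. The reacting atoms form a ring of five atoms at the transition state.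

Where does the computed path begin? In the calculation, at the reactant end of the path the two partners lie side by side in one complex. The values given for that end belong to this complex.

What charges do the five labelled atoms bear along the path?

In e, and in the order reactant end of the path, transition state, product end, the labelled atoms bear these IAO charges, at B3LYP-D3(BJ)/def2-SVP: C5 -0.16, -0.12, 0.04; N3 0.30, 0.20, -0.08; O7 -0.37, -0.34, -0.27; C9 -0.32, -0.31, -0.28; C2 -0.24, -0.23, -0.01.

On the timing of these changes, most of the shift in charge on the labelled atoms comes after the transition state.

The next matter is the bonds, and how far each has come at the saddle point.

Reactant end of the path, transition state, product end: in that order, the Wiberg orders (IAO basis, at B3LYP-D3(BJ)/def2-SVP) of the bonds that change: C5-C9 0.00, 0.26, 1.00; O7-C2 0.00, 0.13, 0.92; C5-N3 2.26, 2.09, 1.83; C9-C2 1.92, 1.66, 1.00; O7-N3 1.45, 1.41, 1.02.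

In the computed bond orders, the bonds that form or break have come about equally far at the transition state: between 14% and 26% of their change in bond order. The vibration along the path addresses the opening question: the transition state has a single imaginary frequency of 346i cm-1; of the stretching of the two forming bonds in that mode C5-C9 makes up the largest share, 78%. C5 is the carbon with bromine beside it, and C9 is the alkene carbon that has only hydrogen atoms besides C2.

What does it cost each molecule to take up its shape at the saddle point? According to the computed decomposition, to reach its shape at the transition state partner A needs 12.5 kcal/mol of electronic energy and partner B 2.2 kcal/mol at B3LYP-D3(BJ)/def2-SVP in the gas phase: the larger part of the distortion is partner A's. Against this cost stands an electronic interaction energy of -12.6 kcal/mol between the two distorted partners at the transition state at B3LYP-D3(BJ)/def2-SVP in the gas phase.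

How high is the climb from the free molecules? The optimised saddle point corresponds to a 7.8 kcal/mol barrier in electronic energy above the separated molecules at ωB97M-V/def2-TZVP//B3LYP-D3(BJ)/def2-SVP in the gas phase.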